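As someone who makes molecules, I start with the drawing: `CC/[CH:7]=[N+:8](/C)[O-:9].CC(=O)N[CH:2]=[CH2:3]>>CC[C@@H:7]1[N:8](C)[O:9][C@@H:2](NC(C)=O)[CH2:3]1`. On the left, C7 carries an ethyl group and is double-bonded to N8. N8 carries a methyl group and a formal positive charge, and O9 on that nitrogen carries the negative charge. In the other partner, C2 bears the acetamido group through its nitrogen, and C3 is a plain methylene end.

As drawn, from left to right, this step is a 1,3-dipolar cycloaddition of a nitrone to an alkene.

C7-C3 forms and O9-C2 forms. C7-N8 drops to a single bond, and C3-C2 drops to a single bond. The product carries a five-membered ring with the nitrogen and the oxygen side by side, the ethyl group on C7 and the acetamido group on C2.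

What I want from a calculation is one figure for the climb to the saddle point, yet one saddle point can be quoted in several ways. How high is it? Counted from where? With which method?

For what comes next, unless the sentence names something else, read every energy as electronic energy at ωB97M-V/def2-TZVP on geometries from B3LYP-D3(BJ)/def2-SVP in the gas phase and every barrier as measured from the separated molecules. On that footing, the calculation arrives at a 15.0 kcal/mol barrier at ωB97M-V/def2-TZVP//B3LYP-D3(BJ)/def2-SVP in the gas phase, in electronic energy, above the separated molecules.

The two partners can also start out as the complex they form. Counted from that complex, the same saddle point carries a 22.5 kcal/mol barrier at ωB97M-V/def2-TZVP//B3LYP-D3(BJ)/def2-SVP in the gas phase, in electronic energy, above the complex of the two partners.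

How far apart do the two starting points lie on the method used for the geometries?

Counted from the complex of the two partners the barrier in electronic energy at B3LYP-D3(BJ)/def2-SVP in the gas phase is 10.6 kcal/mol higher than counted from the separated molecules. Keep basis-set superposition in mind: with a double-zeta basis, partners that sit close use each other's basis functions, so the complex and the saddle point both come out a few kcal/mol too low relative to the separated molecules.

Now keep the structures as they are and change only the method. What does each one make of this saddle point?

With the saddle point and the minima on both sides kept as optimised at B3LYP-D3(BJ)/def2-SVP, the barrier in electronic energy above the separated molecules in the gas phase comes to 7.9 kcal/mol at B3LYP-D3(BJ)/def2-SVP, 7.7 kcal/mol at B3LYP-D3(BJ)/6-31G(d), 14.2 kcal/mol at ωB97X-D/6-311+G(d,p), 16.4 kcal/mol at ωB97X-D/def2-TZVP and 15.0 kcal/mol at ωB97M-V/def2-TZVP.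

Each of these can also be set against the method that produced the geometries. First, from B3LYP-D3(BJ)/def2-SVP to B3LYP-D3(BJ)/6-31G(d)//B3LYP-D3(BJ)/def2-SVP the barrier, counted from the separated molecules, moves by 0.2 kcal/mol: the two values count as about the same; both barriers are in electronic energy in the gas phase. Next, from B3LYP-D3(BJ)/def2-SVP to ωB97X-D/6-311+G(d,p)//B3LYP-D3(BJ)/def2-SVP the barrier, counted from the separated molecules, rises by 6.3 kcal/mol; both barriers are in electronic energy in the gas phase. Last, from B3LYP-D3(BJ)/def2-SVP to ωB97X-D/def2-TZVP//B3LYP-D3(BJ)/def2-SVP the barrier, counted from the separated molecules, rises by 8.5 kcal/mol; both barriers are in electronic energy in the gas phase.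

Where does the path end? It ends at the ring.

The step has a -23.6 kcal/mol reaction energy at ωB97M-V/def2-TZVP//B3LYP-D3(BJ)/def2-SVP in the gas phase, in electronic energy, between the minima at the two ends of the path.

The same step shows a -17.1 kcal/mol reaction energy at B3LYP-D3(BJ)/def2-SVP in the gas phase, in electronic energy, between the minima at the two ends of the path.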